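Two bonds define the step `C[C:8](=O)[O:3]/[C:4](C)=[N:6]/c1ccncc1>>C[C:8](=O)[N:6](c1ccncc1)[C:4](C)=[O:3]`: N6-C8 has to be made, and O3-C8 has to be broken. As drawn, from left to right, this step is a Mumm rearrangement. The two molecules are isomers. On the left stands an isoimide, an open-chain molecule in which O3 links two carbons. One of them, C8, is a carbonyl carbon that carries a methyl group and a doubly bonded oxygen atom. The other, C4, carries a second methyl group and is double-bonded to N6. N6 has one further substituent, a pyridine ring, attached through the ring carbon opposite the ring nitrogen. This ring is six-membered, with five carbons and one nitrogen. On the right stands an imide, in which N6 carries three carbon substituents: the pyridine ring, C8 and C4. O3 is now the carbonyl oxygen of C4. C8, with its methyl group and its carbonyl oxygen, passes from O3 to N6. C4-O3 rises to a double bond, and C4-N6 drops to a single bond. Both levels are run on one set of geometries, from B3LYP-D3(BJ)/def2-SVP; electronic energies in the gas phase are used throughout; each reaction energy is taken between the reactant and the product, each at its lowest located minimum. This step's reaction energy is -9.7 kcal/mol at B3LYP/def2-SVP and -12.4 kcal/mol at B3LYP-D3(BJ)/def2-SVP: a shift of -2.7 kcal/mol. For this class (147 counted steps), the shift has a median of -2.5 kcal/mol, eight of ten from -3.3 kcal/mol to -1.1 kcal/mol; this step is among those counted and lies inside that span. With a further step of this class in hand, its reaction energy at B3LYP/def2-SVP less 2.5 kcal/mol stands for the one at B3LYP-D3(BJ)/def2-SVP; 1.4 kcal/mol is the margin (how far that span reaches from its median); the margin tells how well the one level can stand in for the other in this class, not how accurate either is. Worked on this step, -9.7 kcal/mol less 2.5 kcal/mol makes -12.2 kcal/mol, where B3LYP-D3(BJ)/def2-SVP gives -12.4 kcal/mol, 0.2 kcal/mol away, inside the margin.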